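The groups around the reacting atoms can be read straight off the drawing. In `CCO[C:3]1=[CH:5]C(=O)CCC1` the ethoxy group sits on C3, which also carries a ring methylene and is joined by a double bond to C5. C5 carries one hydrogen and stands next to the ketone carbon of the six-membered ring, so the two ends of this double bond have different neighbours: an ether oxygen on one, a ketone group on the other. The nitrile oxide `[CH:8]#[N+:6][O-:2]` is a chain of three heavy atoms. C8 bears one hydrogen and is triply bonded to N6, N6 bears a formal positive charge, and O2, at the other end of the chain, bears a formal negative charge.

The product is `CCO[C@@:3]12CCCC(=O)[C@@H:5]1[CH:8]=[N:6][O:2]2`. Its labels show C8 bonded to C5 and O2 bonded to C3, so the carbon with the ethoxy group now carries two oxygens, and the carbon next to the ketone carries C8. Two bonds form in the same step: C8-C5 and O2-C3. The six-membered ring survives, and a second ring holding O2, N6 and C8 is fused to it at C3 and C5. The ketone and the ethoxy group stay as drawn, C5 and C8 keep their hydrogens, and neither N6 nor O2 bears a formal charge in the product. At the transition state the reacting atoms C8, N6, O2, C3 and C5 form a ring of five atoms.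

Energies are electronic, at B3LYP-D3(BJ)/def2-SVP; the barrier is counted from the complex of the two partners; each number in a solvent rests on single points at the gas-phase geometries and is set against the gas phase; 0.5 kcal/mol or less counts as about the same. For this step the calculation finds a barrier of 14.4 kcal/mol in the gas phase. In the conductor-like model acetonitrile lowers the barrier by 0.7 kcal/mol and toluene lowers it by 0.4 kcal/mol: the second counts as about the same as in the gas phase. In SMD acetonitrile lowers the barrier by 0.9 kcal/mol and toluene lowers it by 0.3 kcal/mol: the second counts as about the same as in the gas phase. Which of the two continuum models is used, the conductor-like one or SMD, moves the barrier by no more than 0.5 kcal/mol for either solvent. By charge is meant the IAO charge. The labelled atoms are C8, N6 and O2 of the nitrile oxide and C3 and C5 of the ring alkene; C8-C5 and O2-C3 form between them, C5-C3 drops to a single bond, C8-N6 drops to a double bond, and N6-O2 is drawn single on both sides. The labelled atoms bear 0.19 e less charge, whatever its sign, at the transition state than at the reactant end of the path. Of every 100 steps computed alike whose labelled atoms bear over 0.10 e less charge, signs aside, at the transition state, acetonitrile in the conductor-like model lowers the barrier in 30, leaves it about the same in 35 and raises it in 35: this step is one of the 30 with the lower barrier; in SMD acetonitrile lowers this step's barrier.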